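Question: for the addition of `[CH2:4]=[CH:3]/[CH:7]=[CH:9]/F` to `N#C/[CH:5]=[CH:2]\C#N`, what does "the barrier" mean, and which numbers can carry that name?

Two bonds have to be made, and no bond is broken outright. C4-C5 forms between the methylene end of the fluorinated chain and one carbon of the dinitrile. C9-C2 forms between the carbon that bears fluorine and the other alkene carbon. In the same step C4-C3 drops to a single bond, C7-C9 drops to a single bond, C5-C2 drops to a single bond, and C3-C7 rises to a double bond. The labelled equation is `F/[CH:9]=[CH:7]/[CH:3]=[CH2:4].N#C/[CH:5]=[CH:2]\C#N>>N#C[C@H:5]1[CH2:4][CH:3]=[CH:7][C@@H:9](F)[C@H:2]1C#N`. The product `N#C[C@@H]1[C@H](F)C=CC[C@@H]1C#N` is a cyclohexene with fluorine and two cyano groups on neighbouring ring carbons. At the transition state the reacting atoms form a ring of six atoms, and the approach is endo.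

There is one saddle point. How high does it stand, and how does the answer depend on the kind of energy and on the level? A convention comes before any value: what follows is electronic energy at ωB97M-V/def2-TZVP on geometries from B3LYP-D3(BJ)/def2-SVP in the gas phase wherever nothing else is named, with each barrier counted from the separated molecules.

Under that convention the calculation finds a barrier in electronic energy above the separated molecules at ωB97M-V/def2-TZVP//B3LYP-D3(BJ)/def2-SVP in the gas phase that comes to 17.7 kcal/mol.

Now the kind of energy. Zero-point energy is the vibrational energy that a molecule keeps even in its ground vibrational state. With it included, the result is a barrier in electronic energy with zero-point energy above the separated molecules at ωB97M-V/def2-TZVP//B3LYP-D3(BJ)/def2-SVP in the gas phase that comes to 19.4 kcal/mol. For the step to enthalpy, going from electronic energy to enthalpy at B3LYP-D3(BJ)/def2-SVP in the gas phase moves the barrier, counted from the separated molecules, by 0.9 kcal/mol, which counts as about the same. What does free energy do to the value? Here going from electronic energy to free energy (harmonic, 1 atm) at B3LYP-D3(BJ)/def2-SVP in the gas phase raises the barrier, counted from the separated molecules, by 14.5 kcal/mol. The free-energy figure itself is a barrier in free energy (harmonic, 1 atm) above the separated molecules at ωB97M-V/def2-TZVP//B3LYP-D3(BJ)/def2-SVP in the gas phase that comes to 32.2 kcal/mol. Treating the low modes in the other way leads to a barrier in free energy (low modes after Grimme, 1 atm) above the separated molecules at ωB97M-V/def2-TZVP//B3LYP-D3(BJ)/def2-SVP in the gas phase that comes to 32.6 kcal/mol.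

Next the level of theory, on unchanged geometries. Set side by side, keeping the structures of the saddle point and of the minima on both sides as B3LYP-D3(BJ)/def2-SVP gave them, the barrier in electronic energy above the separated molecules in the gas phase is 11.9 kcal/mol at B3LYP-D3(BJ)/def2-SVP, 15.1 kcal/mol at M06-2X/6-311+G(d,p), 17.8 kcal/mol at ωB97X-D/6-311+G(d,p), 15.6 kcal/mol at ωB97X-D/def2-SVP and 17.7 kcal/mol at ωB97M-V/def2-TZVP. Against the level of the geometry itself, in electronic energy in the gas phase, the change from B3LYP-D3(BJ)/def2-SVP to M06-2X/6-311+G(d,p)//B3LYP-D3(BJ)/def2-SVP raises the barrier, counted from the separated molecules, by 3.2 kcal/mol. With another functional in the same basis as the geometry, in electronic energy in the gas phase, the change from B3LYP-D3(BJ)/def2-SVP to ωB97X-D/def2-SVP//B3LYP-D3(BJ)/def2-SVP raises the barrier, counted from the separated molecules, by 3.7 kcal/mol. For that functional in its other basis, in electronic energy in the gas phase, the change from B3LYP-D3(BJ)/def2-SVP to ωB97X-D/6-311+G(d,p)//B3LYP-D3(BJ)/def2-SVP raises the barrier, counted from the separated molecules, by 5.9 kcal/mol.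

One choice remains, the standard state. With the low modes handled after Grimme, the computed value is a barrier in free energy (low modes after Grimme, 1 M) above the separated molecules at ωB97M-V/def2-TZVP//B3LYP-D3(BJ)/def2-SVP in the gas phase that comes to 30.8 kcal/mol. In the harmonic treatment, the same saddle point has a barrier in free energy (harmonic, 1 M) above the separated molecules at ωB97M-V/def2-TZVP//B3LYP-D3(BJ)/def2-SVP in the gas phase that comes to 30.3 kcal/mol.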